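Start with the drawing, and keep your eye on the groups around the reacting atoms: `COC/[C:10](=[CH:4]/[CH-:2][N+:7](C)=[CH2:9])[CH3:8]>>COC[C:10](/[CH:4]=[CH:2]\[N:7](C)[CH3:9])=[CH2:8]`. What sits where? C8 is a methyl group on C10, and C10 also bears the methoxymethyl group and a double bond to C4. C4 is joined to C2, which carries the formal negative charge. C2 is bonded to N7, the formally positive nitrogen, and N7 holds a methyl group of its own and a double bond to the methylene carbon C9.

What has to change? H8 moves from C8 to C9: H8-C8 breaks and H8-C9 forms. Walk along the chain and you meet further changes in the drawing: C8-C10 rises to a double bond, C10-C4 drops to a single bond, C4-C2 rises to a double bond, and N7-C9 drops to a single bond. The formal charges on C2 and N7 are gone in the product.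

As drawn, from left to right, this step is a [1,6] shift of hydrogen from a methyl group, cis to the dipole on the far carbon of the vinyl group, to the methylene end of a vinyl azomethine ylide, giving an N-methyl-1-aminodiene.

Two questions stand open. How high is the barrier of this shift? And when somebody quotes "the barrier", which number do they mean? One saddle point carries several, all of them correct.

For what comes next, unless something else is named, barriers are counted from the reactant at its lowest located minimum and given in electronic energy, in the gas phase, at ωB97M-V/def2-TZVP//B3LYP-D3(BJ)/def2-SVP. For this saddle point the calculation gives a barrier that comes to 10.4 kcal/mol above the reactant at its lowest located minimum, in electronic energy at ωB97M-V/def2-TZVP//B3LYP-D3(BJ)/def2-SVP in the gas phase.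

What happens once vibrations enter? With zero-point energy you reach a barrier that comes to 8.9 kcal/mol above the reactant at its lowest located minimum, in electronic energy with zero-point energy at ωB97M-V/def2-TZVP//B3LYP-D3(BJ)/def2-SVP in the gas phase.

The enthalpy of activation is the enthalpy difference between the transition state and the reactant, with the zero-point and thermal energy of each included. For this step you get a barrier that comes to 7.9 kcal/mol above the reactant at its lowest located minimum, in enthalpy at ωB97M-V/def2-TZVP//B3LYP-D3(BJ)/def2-SVP in the gas phase. Going from electronic energy to enthalpy at B3LYP-D3(BJ)/def2-SVP in the gas phase lowers the barrier, counted from the reactant at its lowest located minimum, by 2.5 kcal/mol.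

And the free energy? Treated harmonically, the step has a barrier that comes to 10.6 kcal/mol above the reactant at its lowest located minimum, in free energy (harmonic, 1 atm) at ωB97M-V/def2-TZVP//B3LYP-D3(BJ)/def2-SVP in the gas phase. Now handle the low modes after Grimme, and the step has a barrier that comes to 10.2 kcal/mol above the reactant at its lowest located minimum, in free energy (low modes after Grimme, 1 atm) at ωB97M-V/def2-TZVP//B3LYP-D3(BJ)/def2-SVP in the gas phase. What about the standard state? Change it and you read a barrier that comes to 10.6 kcal/mol above the reactant at its lowest located minimum, in free energy (harmonic, 1 M) at ωB97M-V/def2-TZVP//B3LYP-D3(BJ)/def2-SVP in the gas phase for the harmonic treatment, and a barrier that comes to 10.2 kcal/mol above the reactant at its lowest located minimum, in free energy (low modes after Grimme, 1 M) at ωB97M-V/def2-TZVP//B3LYP-D3(BJ)/def2-SVP in the gas phase for the low modes after Grimme. You can also follow this last shift at the level of the geometries: going from electronic energy to free energy (low modes after Grimme, 1 M) at B3LYP-D3(BJ)/def2-SVP in the gas phase moves the barrier, counted from the reactant at its lowest located minimum, by 0.2 kcal/mol: the two values count as about the same.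

From where is the barrier counted? Up to now, every value has started from the reactant at its lowest located minimum. The minimum at the reactant end of the path is a starting point of its own, and from this second zero the step has a barrier that comes to 7.4 kcal/mol above the minimum at the reactant end of the path, in electronic energy at ωB97M-V/def2-TZVP//B3LYP-D3(BJ)/def2-SVP in the gas phase.

Where does the step lead? The calculation finds a -21.1 kcal/mol reaction energy between the minima at the two ends of the path, in electronic energy at B3LYP-D3(BJ)/def2-SVP in the gas phase. The step carries a -24.3 kcal/mol reaction energy between the minima at the two ends of the path, in electronic energy at ωB97M-V/def2-TZVP//B3LYP-D3(BJ)/def2-SVP in the gas phase.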